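The bonds that change can be read from the labelled reaction `O=[C:9]1[N:2]=[CH:8][C:1](=[O:4])N[CH2:6]1>>O=[C:9]=[N:2][CH:8]1[O:4][C:1]12N[CH2:6]2`. The reactant is a six-membered ring holding two carbonyl groups, an imine and a methylene group next to an amide nitrogen. The product carries an isocyanate group on an epoxide ring that shares one spiro carbon with an aziridine ring. C6-C1 forms, C8-O4 forms, and C6-C9 breaks.

Bond by bond, the Wiberg order (IAO basis, at B3LYP-D3(BJ)/def2-SVP) at the reactant end of the path, then at the transition state, then at the product end: C6-C1 0.00, 0.62, 0.98; C8-O4 0.06, 0.39, 0.89; C6-C9 0.96, 0.22, 0.00; C9-N2 1.04, 1.48, 1.93; C8-N2 1.85, 1.44, 1.03; C1-O4 1.70, 1.28, 0.93.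

C6-C9 joins the ring methylene carbon to the carbonyl carbon that ends up in the isocyanate group, and C8-O4 joins the imine carbon to the amide oxygen to close the epoxide. In the calculation, at the transition state C6-C9, which breaks, has gone through 77% of its change in bond order, the most among the bonds that form or break, and C8-O4, which forms, through 39%, the least.

Again reactant end, transition state, product end of the path: the labelled atoms' IAO charges, at B3LYP-D3(BJ)/def2-SVP, in e: C6 -0.20, -0.30, -0.19; C9 0.44, 0.53, 0.52; N2 -0.26, -0.29, -0.32; C8 0.03, 0.12, 0.16; O4 -0.46, -0.49, -0.41; C1 0.38, 0.36, 0.28.

C6 is the methylene carbon, bonded to the NH nitrogen throughout; it leaves C9 and bonds to C1, the amide carbon on the other side of that nitrogen, which closes the aziridine. At the transition state C6 is more negative than at the reactant end of the path, by 0.10 e, and than at the product end, by 0.11 e. Summed without regard to sign, the charge on the labelled atoms is larger at the transition state than at either end of the path. Reactant end of the path, transition state, product end: in that order, the sum of the Wiberg orders of the changing bonds that end at one atom: C6 (C6-C1 and C6-C9): 0.96, 0.84, 0.98, the transition state's the lowest of the three. Lowest at the transition state, by 0.10 or more against both ends, in 95, neither lowest nor highest by that much in 5, highest in 0: that is how the sum of the orders of an atom's changing bonds stands in every 100 labelled atoms, in the steps computed for this set as this one was, that have two or more such bonds and are more negative at the transition state than at either end of the path; C6 is among the 95 with the lowest sum at the transition state.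

For the passage of the methylene carbon C6 between its two carbon neighbours, with the epoxide closing in the same step, the calculation gives an 88.0 kcal/mol barrier in electronic energy above the minimum at the reactant end of the path at ωB97M-V/def2-TZVP//B3LYP-D3(BJ)/def2-SVP in the gas phase.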